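`COC[NH2+:9][BH3-:5].Fc1cc(F)cc([N:2]=[CH2:8])c1`

What does it do to this reaction if the group on N2 is exchanged for another one?

Start with the drawing. The 3,5-difluorophenyl member runs as `COC[NH2+:9][BH3-:5].Fc1cc(F)cc([N:2]=[CH2:8])c1>>COC[NH:9][BH2:5].Fc1cc(F)cc([NH:2][CH3:8])c1`, and the (methoxycarbonyl)methyl member runs as `COC[NH2+:9][BH3-:5].COC(=O)C[N:2]=[CH2:8]>>COC[NH:9][BH2:5].COC(=O)C[NH:2][CH3:8]`. Both start from `[BH3-:5][NH2+:9]COC`, and the two imines are `[CH2:8]=[N:2]c1cc(F)cc(F)c1` and `[CH2:8]=[N:2]CC(=O)OC`. N9 carries H9, B5 carries H5, and N2 and C8 are joined by a double bond. Two bonds form, H9-N2 and H5-C8, two break, H9-N9 and B5-H5, and C8-N2 drops to a single bond. The exchanged group stands on N2 itself, an atom that gains a bond, and C8 is its neighbour. In the 3,5-difluorophenyl member a ring carbon is bonded directly to N2, and both fluorines sit on that ring. In the (methoxycarbonyl)methyl member one methylene carbon stands between N2 and the ester group.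

From these structures the forecaster reasoned that delivery of H5 to C8 would decide the barrier. It reasoned that anything easing negative charge on N2 and depleting C8 should help. The forecaster thought the ester group would act on N2 only through one saturated carbon. It reasoned that the ring would spread the arriving charge and would make C8 a better acceptor of H5. The forecaster judged that ring conjugation in the starting imine and a weaker base at N2 would cost less than this gain. The forecaster expected the 3,5-difluorophenyl member to have the lower barrier and it guessed a size for the gap.

The setting, unless another is named: electronic energy, ωB97M-V/def2-TZVP//B3LYP-D3(BJ)/def2-SVP, the gas phase, with a barrier measured from the separated molecules. The blind forecast that the 3,5-difluorophenyl member would have the lower barrier holds: the barrier in electronic energy above the separated molecules at ωB97M-V/def2-TZVP//B3LYP-D3(BJ)/def2-SVP in the gas phase for the (methoxycarbonyl)methyl member, 10.2 kcal/mol, is higher than that for the 3,5-difluorophenyl member, 8.3 kcal/mol. As for the size of the gap, the blind forecast of 2.0 kcal/mol for the gap by which the 3,5-difluorophenyl member would lie below the other, both barriers taken in electronic energy above the separated molecules at ωB97M-V/def2-TZVP//B3LYP-D3(BJ)/def2-SVP in the gas phase, came out 0.1 kcal/mol too large, which counts as a hit. Computed as a single difference, the barrier in electronic energy above the separated molecules at ωB97M-V/def2-TZVP//B3LYP-D3(BJ)/def2-SVP in the gas phase of the (methoxycarbonyl)methyl member lies 1.9 kcal/mol above that of the 3,5-difluorophenyl member.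

Now look at each transition state, taking the bonds one at a time. By bond order is meant the Wiberg bond order in the IAO basis, at B3LYP-D3(BJ)/def2-SVP. The bond to ask about now is H9-N2, which ends on the atom that carries the exchanged group. In the calculation, H9-N2 at the transition state of the (methoxycarbonyl)methyl member, 1.40 Å, is shorter than that bond at the transition state of the 3,5-difluorophenyl member, 1.48 Å. For the bond that H9 leaves, H9-N9 at the transition state of the (methoxycarbonyl)methyl member, 1.22 Å, is longer than that bond at the transition state of the 3,5-difluorophenyl member, 1.16 Å. Within each member, at the transition state of the 3,5-difluorophenyl member, H9-N9 and H9-N2 are about equally far along, and H9-N9 and H9-N2 are about equally far along at the transition state of the (methoxycarbonyl)methyl member.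

The other hydrogen, H5, moves from B5 to C8. The two members are about the same in the H5-C8 distance, the B5-H5 distance and the mean share of their change in bond order that the four forming and breaking bonds have made, all at the transition state. Within each member again, at the transition state of the 3,5-difluorophenyl member, B5-H5 and H5-C8 are about equally far along, and B5-H5 and H5-C8 are about equally far along at the transition state of the (methoxycarbonyl)methyl member. Comparing the two hydrogens, at the transition state of the 3,5-difluorophenyl member, H9-N2 is less advanced than H5-C8, and B5-H5 is further along than H9-N9 at the transition state of the 3,5-difluorophenyl member.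

How evenly do the four forming and breaking bonds change? The synchronicity at the transition state of the 3,5-difluorophenyl member, 0.80, is smaller than that at the transition state of the (methoxycarbonyl)methyl member, 0.92. For the overall step, the reaction energy in electronic energy between the separate, relaxed molecules of the two sides at ωB97M-V/def2-TZVP//B3LYP-D3(BJ)/def2-SVP in the gas phase for the (methoxycarbonyl)methyl member, -34.0 kcal/mol, is higher than that for the 3,5-difluorophenyl member, -35.6 kcal/mol.

Does the H9-N2 distance go along with the barrier here?

In this pair the lower barrier in electronic energy above the separated molecules at ωB97M-V/def2-TZVP//B3LYP-D3(BJ)/def2-SVP in the gas phase goes with the longer H9-N2 distance at the transition state.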